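In `COc1cccc([C:4]#[N+:9][O-:1])c1`, a nitrile oxide, C4 carries a benzene ring, and that ring has a methoxy group in the meta position relative to C4. C4 is joined by a triple bond to N9, which has a positive charge, and N9 is joined to O1, which has a negative charge. C4 and O1 are the two ends of the dipole, with N9 between them. The partner, `C[C:7]#[CH:2]`, is propyne, a terminal alkyne: C7 carries a methyl group, and C2, the other end of the triple bond, carries one hydrogen. Two bonds form: C4-C7 joins the carbon end of the dipole to the alkyne carbon with the methyl group, and O1-C2 joins the oxygen end to the alkyne carbon with the hydrogen. C4-N9 drops to a double bond, and C7-C2 drops to a double bond as well. The product, `COc1cccc(-[c:4]2[n:9][o:1][cH:2][c:7]2C)c1`, has a new ring of five atoms, in which C4 bears the aryl ring, C7 the methyl group and C2 its hydrogen.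

47 reactions that we have computed ourselves make up a card (the numbers of one class's reactions, counted together) of this reaction's class: each is, as drawn, a 1,3-dipolar cycloaddition of a nitrile oxide to an alkyne; they all pair a nitrile oxide with a terminal alkyne; the card takes, of each reaction, the path that bonds the substituted carbon of the alkyne to the carbon end of the dipole. Energies are electronic energies at ωB97M-V/def2-TZVP//B3LYP-D3(BJ)/def2-SVP in the gas phase; a barrier counts from the separated molecules. Eight of ten barriers of the card lie between 10.7 kcal/mol and 16.7 kcal/mol; the median is 14.2 kcal/mol. As an estimate for a member left out, the median of the others has a mean absolute error of 1.9 kcal/mol; for 66% of the members it lies within two kcal/mol. Made without this reaction, the estimate is 14.2 kcal/mol. The barrier that the calculation finds for this reaction is 16.8 kcal/mol. Among the card's barriers this one lies at the upper edge of the span that holds eight of ten, within 0.1 kcal/mol of that end. Estimate and calculation lie 2.6 kcal/mol apart, the estimate too low; on the mean the card errs by 1.9 kcal/mol, so this miss is the larger. At the saddle point, in eight of ten of the card's reactions C4-C7 measures between 2.20 Å and 2.29 Å; the card's estimate is 2.25 Å, the calculated length 2.23 Å; in eight of ten of the card's reactions O1-C2 measures between 2.26 Å and 2.39 Å; the card's estimate is 2.33 Å, the calculated length 2.26 Å.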